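In `CC(C)C[C:3](=[O:9])[CH:10]=[C:2]=[O:7]` the carbonyl carbon C3 carries an isobutyl group and is doubly bonded to O9. Its neighbour C10 bears one hydrogen and is doubly bonded to C2, and C2 is doubly bonded to O7. In `C[C:1]#[CH:4]` the triple bond joins C1, which carries the methyl group, to C4, which carries a hydrogen. The step as drawn is `CC(C)C[C:3](=[O:9])[CH:10]=[C:2]=[O:7].C[C:1]#[CH:4]>>CC(C)C[c:3]1[o:9][c:1](C)[cH:4][c:2](=[O:7])[cH:10]1`. Two bonds form, O9-C1 and C2-C4. C3-C10 rises to a double bond, while O9-C3 and C10-C2 each drop to a single bond and C1-C4 drops from a triple to a double bond. The product as drawn holds a six-membered ring. As drawn, from left to right, this step is a [4+2] cycloaddition of an alpha-oxoketene with an alkyne to a 4H-pyran-4-one.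

The forecaster reasoned that an alkyne would be a poorer partner than an alkene, since its new bonds would have to grow from a linear, stiff fragment. The forecaster reasoned that the ketene and the alkyne were high-energy pi systems and that a planar conjugated pyranone with two new sigma bonds would be a large gain.

Turning to energies, what follows is electronic energy at ωB97M-V/def2-TZVP on geometries from B3LYP-D3(BJ)/def2-SVP in the gas phase wherever nothing else is named, with each barrier counted from the separated molecules. The calculation finds a 20.1 kcal/mol barrier in electronic energy above the separated molecules at ωB97M-V/def2-TZVP//B3LYP-D3(BJ)/def2-SVP in the gas phase. The blind forecast of 23.0 kcal/mol for the barrier in electronic energy above the separated molecules at ωB97M-V/def2-TZVP//B3LYP-D3(BJ)/def2-SVP in the gas phase came out 2.9 kcal/mol too high.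

A second starting point is the complex that the two partners form. That zero yields a 24.5 kcal/mol barrier in electronic energy above the complex of the two partners at ωB97M-V/def2-TZVP//B3LYP-D3(BJ)/def2-SVP in the gas phase. The distance between the two zeros can also be stated by itself. Counted from the complex of the two partners the barrier in electronic energy at B3LYP-D3(BJ)/def2-SVP in the gas phase is 6.2 kcal/mol higher than counted from the separated molecules. Keep basis-set superposition in mind: with a double-zeta basis, partners that sit close use each other's basis functions, so the complex and the saddle point both come out a few kcal/mol too low relative to the separated molecules.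

The next variation keeps the structures and changes the method. The barrier in electronic energy above the separated molecules in the gas phase, always with the saddle point and the minima on both sides as optimised at B3LYP-D3(BJ)/def2-SVP, comes to 12.2 kcal/mol at B3LYP-D3(BJ)/def2-SVP, 10.4 kcal/mol at B3LYP-D3(BJ)/6-31G(d), 21.1 kcal/mol at M06-2X/def2-TZVP, 17.8 kcal/mol at ωB97X-D/def2-SVP and 20.1 kcal/mol at ωB97M-V/def2-TZVP. Each method can then be set beside the one that produced the geometries. Set against B3LYP-D3(BJ)/def2-SVP, B3LYP-D3(BJ)/6-31G(d)//B3LYP-D3(BJ)/def2-SVP lowers the barrier, counted from the separated molecules, by 1.8 kcal/mol, both in electronic energy in the gas phase. Set against B3LYP-D3(BJ)/def2-SVP, ωB97X-D/def2-SVP//B3LYP-D3(BJ)/def2-SVP raises the barrier, counted from the separated molecules, by 5.6 kcal/mol, both in electronic energy in the gas phase. Set against B3LYP-D3(BJ)/def2-SVP, M06-2X/def2-TZVP//B3LYP-D3(BJ)/def2-SVP raises the barrier, counted from the separated molecules, by 8.9 kcal/mol, both in electronic energy in the gas phase.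

One further variation remains. Going from the gas phase to a conductor-like polarizable continuum model of acetonitrile at B3LYP-D3(BJ)/def2-SVP, in electronic energy, raises the barrier, counted from the separated molecules, by 2.7 kcal/mol, and going from the gas phase to the SMD (solvation model based on density) continuum model of acetonitrile at B3LYP-D3(BJ)/def2-SVP, in electronic energy, raises the barrier, counted from the separated molecules, by 2.4 kcal/mol. Likewise, going from the gas phase to a conductor-like polarizable continuum model of toluene at B3LYP-D3(BJ)/def2-SVP, in electronic energy, raises the barrier, counted from the separated molecules, by 1.5 kcal/mol, and going from the gas phase to the SMD (solvation model based on density) continuum model of toluene at B3LYP-D3(BJ)/def2-SVP, in electronic energy, raises the barrier, counted from the separated molecules, by 1.1 kcal/mol.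

The step leads on to the pyranone. The path ends with a -54.1 kcal/mol reaction energy in electronic energy between the minima at the two ends of the path at ωB97M-V/def2-TZVP//B3LYP-D3(BJ)/def2-SVP in the gas phase. The same path shows a -57.9 kcal/mol reaction energy in electronic energy between the minima at the two ends of the path at B3LYP-D3(BJ)/def2-SVP in the gas phase. The two sides yield a -58.5 kcal/mol reaction energy in electronic energy between the separate, relaxed molecules of the two sides at ωB97M-V/def2-TZVP//B3LYP-D3(BJ)/def2-SVP in the gas phase. The blind forecast of -55.0 kcal/mol for the reaction energy in electronic energy between the separate, relaxed molecules of the two sides at ωB97M-V/def2-TZVP//B3LYP-D3(BJ)/def2-SVP in the gas phase came out 3.5 kcal/mol too high.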